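In `C/[N+:9]([CH2-:4])=[CH:8]/C#N.CC[C:6]#[CH:2]>>CC[C:6]1=[CH:2][C@H:8](C#N)[N:9](C)[CH2:4]1` the bonds to be made are C8-C2 and C4-C6, and none has to break. As drawn, from left to right, this step is a 1,3-dipolar cycloaddition of an azomethine ylide to an alkyne. The ylide `[CH2-:4]/[N+:9](C)=[CH:8]\C#N` carries a formal positive charge on N9 and a formal negative charge on the methylene carbon C4. N9 also bears a methyl group and is double-bonded to C8, a carbon with one hydrogen and a cyano group. The alkyne `[CH:2]#[C:6]CC` is terminal: C2 bears one hydrogen, and C6 bears an ethyl group. The C2-C6 triple bond becomes a double bond, and the double bond between N9 and C8 becomes a single bond. In the product `CC[C:6]1=[CH:2][C@H:8](C#N)[N:9](C)[CH2:4]1` a new five-membered ring holds N9, C4, C6, C2 and C8, and the formal charges are gone; C8 is now a stereocentre, and N9 is a neutral amine nitrogen. Both barriers are electronic energies in the gas phase, counted from the separated molecules, on geometries from B3LYP-D3(BJ)/def2-SVP. At B3LYP-D3(BJ)/def2-SVP this step's barrier is 2.5 kcal/mol, at B3LYP-D3(BJ)/def2-TZVP 5.1 kcal/mol: a move by +2.6 kcal/mol. The median move among 209 steps of its class computed alike is +2.9 kcal/mol; eight of ten moves range from +2.3 kcal/mol to +3.4 kcal/mol: this step lies inside that span. The barrier at B3LYP-D3(BJ)/def2-SVP with the class's median added came within 0.6 kcal/mol of the barrier at B3LYP-D3(BJ)/def2-TZVP in eight of ten or more of these steps: allow for as much on a next step of the class. If nothing is added, this step's barrier at B3LYP-D3(BJ)/def2-SVP is 2.6 kcal/mol off the one at B3LYP-D3(BJ)/def2-TZVP; with the median added the sum reads 5.4 kcal/mol and misses by 0.3 kcal/mol: within the allowance. This step belongs to the 209 steps counted.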